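`c1ccc(O[C@H:9]2[CH:2]=[CH:4][S:5]2)cc1`

What does the group on C9 do to the barrier for opening a sulfur ring, when phenoxy stands there in place of 4-fluorophenyl? The two reactions are `c1ccc(O[C@H:9]2[CH:2]=[CH:4][S:5]2)cc1>>c1ccc(O/[CH:9]=[CH:2]/[CH:4]=[S:5])cc1` for the phenoxy member and `Fc1ccc([C@H:9]2[CH:2]=[CH:4][S:5]2)cc1>>Fc1ccc(/[CH:9]=[CH:2]/[CH:4]=[S:5])cc1` for the 4-fluorophenyl member. Each reactant holds a four-membered ring of three carbons and one sulfur. In that ring S5 is bonded to C4 and to C9, C4 is doubly bonded to C2, and C2 is bonded to C9. S5-C9 breaks and the ring opens to a chain. In the same step S5-C4 rises to a double bond, C2-C9 rises to a double bond and C4-C2 drops to a single bond.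

The change sits on C9, an atom of the breaking bond. In the phenoxy member an oxygen links C9 to a benzene ring; in the 4-fluorophenyl member a ring carbon is bonded to C9 directly, and the fluorine stands on the opposite side of that benzene ring. The four-membered ring is the same in both. How far apart are the two barriers? What charges sit on C9 and S5 while the bond is breaking? Where does each step end?

The setting, unless another is named: electronic energy, ωB97M-V/def2-TZVP//B3LYP-D3(BJ)/def2-SVP, the gas phase, with a barrier measured from the reactant at its lowest located minimum. For the ring opening itself, from the 4-fluorophenyl member to the phenoxy member the barrier in electronic energy above the reactant at its lowest located minimum at ωB97M-V/def2-TZVP//B3LYP-D3(BJ)/def2-SVP in the gas phase goes down by 7.2 kcal/mol, from 21.6 kcal/mol to 14.4 kcal/mol.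

Next come the transition states. The charges are IAO charges and the bond orders are of Wiberg's kind, in the IAO basis, at B3LYP-D3(BJ)/def2-SVP. Where along the path does each one stand? The transition state is central in both members. The group is attached to C9. What charge does this atom carry in each transition state? The charge on C9 at the transition state of the phenoxy member, 0.16 e, is more positive than that at the transition state of the 4-fluorophenyl member, -0.04 e. The other atom of the breaking bond is S5. What charge stands there? The charge on S5 at the transition state of the 4-fluorophenyl member, -0.09 e, is more positive than that at the transition state of the phenoxy member, -0.15 e.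

Each member ends in a chain with a carbon-sulfur double bond. How do the two reaction energies stand beside each other? The reaction energy in electronic energy between the reactant and the product, each at its lowest located minimum at ωB97M-V/def2-TZVP//B3LYP-D3(BJ)/def2-SVP in the gas phase for the 4-fluorophenyl member, -7.1 kcal/mol, and that for the phenoxy member, -7.9 kcal/mol, are about the same. How do the two barriers stand at the level used for the geometries? The barrier in electronic energy above the reactant at its lowest located minimum at B3LYP-D3(BJ)/def2-SVP in the gas phase for the 4-fluorophenyl member, 14.0 kcal/mol, is higher than that for the phenoxy member, 7.8 kcal/mol. Does the charge on S5 go along with the barrier in this pair? In this pair the lower barrier in electronic energy above the reactant at its lowest located minimum at ωB97M-V/def2-TZVP//B3LYP-D3(BJ)/def2-SVP in the gas phase goes with the more negative charge on S5 at the transition state.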